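`CC(C)(C)[C@@H:1]1[CH2:9][C:8](=O)[CH2:4]1`

In the four-membered ring of the cyclobutanone, C1 carries a tert-butyl group and one hydrogen, C8 carries the carbonyl oxygen, and C4 and C9 are methylene groups, each joined to C8 on one side and to C1 on the other: `CC(C)(C)[C@@H:1]1[CH2:9][C:8](=O)[CH2:4]1>>CC(C)(C)[CH:1]=[CH2:4].O=[C:8]=[CH2:9]`. As drawn, from left to right, this step is a [2+2] cycloreversion of a cyclobutanone to a ketene and an alkene. The reactant is `CC(C)(C)[CH:1]1[CH2:9][C:8](=O)[CH2:4]1`, and the product side holds two molecules, the alkene `[CH2:4]=[CH:1]C(C)(C)C` and the ketene `[CH2:9]=[C:8]=O`. Two ring bonds break, C9-C1 and C4-C8, and they share no atom. C1-C4 rises to a double bond, which makes up the alkene, with the tert-butyl group on C1 and C4 as its methylene end. C9-C8 also rises to a double bond, and C8 stands between C9 and the oxygen in the ketene, doubly bonded to both. Neither product holds a ring. The comparison is of electronic energies in the gas phase; one set of geometries, optimised at B3LYP-D3(BJ)/def2-SVP, serves both levels; each reaction energy is taken between the separate, relaxed molecules of the two sides. From B3LYP-D3(BJ)/def2-SVP to B3LYP-D3(BJ)/def2-TZVP this step's reaction energy goes from 27.0 kcal/mol to 20.4 kcal/mol: a shift of -6.6 kcal/mol. For this class (53 counted steps), the same change of level shifts the reaction energy by -6.6 kcal/mol in the median, by -7.3 kcal/mol to -6.1 kcal/mol in eight of ten; among those counted, this step lies inside that span. For a further step of this class, the class's rule gives that step's reaction energy at B3LYP-D3(BJ)/def2-TZVP as the one at B3LYP-D3(BJ)/def2-SVP less 6.6 kcal/mol, allowing 0.7 kcal/mol, as far as that span reaches from the median; the margin is on the shift between the two levels alone, not on how accurate either level is. On this step 27.0 kcal/mol less 6.6 kcal/mol gives 20.4 kcal/mol, which is the value computed at B3LYP-D3(BJ)/def2-TZVP to the tenth.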